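`CC[c:3]1[n:1][n:6][cH:7][n:8][n:10]1.C[C:4]#[CH:2]`

You see an ethyl group on C3 and a methyl group on C4, and each of the other two reacting carbons, C7 and C2, carries one hydrogen: `CC[c:3]1[n:1][n:6][cH:7][n:8][n:10]1.C[C:4]#[CH:2]>>CC[C@:3]12[N:1]=[N:6][C@H:7]([N:8]=[N:10]1)[C:4](C)=[CH:2]2`.

The step drawn here, read from left to right, is a Diels-Alder reaction of an azine with an alkyne.

What are the two molecules on the left? One is a six-membered ring of four nitrogen atoms and two carbon atoms, a tetrazine, with its nitrogens in two adjacent pairs, N1 with N6 and N8 with N10. The other is propyne, whose triple bond is C2-C4. And on the right? You have one bicyclic molecule, with C3 and C7 as its bridgeheads and three bridges of two atoms each between them: N1-N6, N10-N8 and C2-C4. Which bonds are new? There are two: C3-C2 forms, and C7-C4 forms. Which are gone? No link between two atoms is lost, but the orders change as drawn. C3-N1, C3-N10, N8-C7 and N6-C7 each drop to a single bond. N1-N6 and N10-N8 each rise to a double bond. C2-C4 is a double bond in the product. C3 is now bonded to N1, N10, C2 and the ethyl carbon, and C7 to N6, N8, C4 and its hydrogen.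

The two levels differ in how the energy is computed, not in the structures: the geometries are those of B3LYP-D3(BJ)/def2-SVP; each reaction energy is taken between the separate, relaxed molecules of the two sides; the comparison is of electronic energies in the gas phase.

At B3LYP-D3(BJ)/def2-SVP this step's reaction energy is -39.4 kcal/mol; at B3LYP-D3(BJ)/def2-TZVP it is -34.0 kcal/mol, a shift of +5.4 kcal/mol.

Over 182 counted steps of this class, the same change of level shifts the reaction energy by +5.2 kcal/mol in the median, by +4.1 kcal/mol to +6.1 kcal/mol in eight of ten; this step is among those counted and lies inside that span.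

On a further step of the class, add 5.2 kcal/mol to the value at B3LYP-D3(BJ)/def2-SVP, and the result estimates that step's reaction energy at B3LYP-D3(BJ)/def2-TZVP; 1.1 kcal/mol is the margin, that span's farthest reach from its median; the margin tells how well the one level can stand in for the other in this class, not how accurate either is.

For this step the rule yields -39.4 kcal/mol plus 5.2 kcal/mol, that is -34.2 kcal/mol; the value computed at B3LYP-D3(BJ)/def2-TZVP is -34.0 kcal/mol; the two values lie 0.2 kcal/mol apart, inside the margin; taken over unchanged, the value at B3LYP-D3(BJ)/def2-SVP would lie 5.4 kcal/mol from the one at B3LYP-D3(BJ)/def2-TZVP.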